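In the reaction `F[C:8]([CH:1]=[CH2:5])=[CH2:7].O=C1C[C:6](=[CH2:3])C(=O)O1>>O=C1C[C@:6]2(C(=O)O1)[CH2:7][C:8](F)=[CH:1][CH2:5][CH2:3]2`, fluorine sits on C8, an inner carbon of the diene, and C1, the other inner carbon, carries hydrogen. The outer carbons, C5 and C7, are bare methylene ends. In the dienophile, C3 is a methylene end as well, and C6 stands in a five-membered ring, bonded directly to one of its carbonyl groups and to its ring methylene.

C5-C3 forms and C7-C6 forms, so a six-membered ring closes that shares C6 with the five-membered ring. C1-C8 rises to a double bond. C5-C1 drops to a single bond, C8-C7 drops to a single bond, and C3-C6 drops to a single bond.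

The step drawn here, read from left to right, is a Diels-Alder reaction.

In the calculation the transition state is exo, and the reacting atoms form a ring of six atoms there. How high does this saddle point stand? Is that one number, or several? And where does the step end?

The first of these questions needs an energy. Energies are given in electronic energy at ωB97M-V/def2-TZVP//B3LYP-D3(BJ)/def2-SVP in the gas phase, unless something else is named, and a barrier is counted from the separated molecules. For this saddle point the calculation finds a 17.9 kcal/mol barrier in electronic energy above the separated molecules at ωB97M-V/def2-TZVP//B3LYP-D3(BJ)/def2-SVP in the gas phase.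

What happens to that number once zero-point energy is counted? The same saddle point carries a 19.5 kcal/mol barrier in electronic energy with zero-point energy above the separated molecules at ωB97M-V/def2-TZVP//B3LYP-D3(BJ)/def2-SVP in the gas phase.

And in enthalpy? Next comes an 18.8 kcal/mol barrier in enthalpy above the separated molecules at ωB97M-V/def2-TZVP//B3LYP-D3(BJ)/def2-SVP in the gas phase.

The next quantity is the one that enters a rate: the work of bringing the starting molecules to the saddle point at a given temperature and standard state. The first such figure for this step is a 32.9 kcal/mol barrier in free energy (harmonic, 1 atm) above the separated molecules at ωB97M-V/def2-TZVP//B3LYP-D3(BJ)/def2-SVP in the gas phase.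

Does the treatment of the low modes bear on it? Here the answer is a 33.4 kcal/mol barrier in free energy (low modes after Grimme, 1 atm) above the separated molecules at ωB97M-V/def2-TZVP//B3LYP-D3(BJ)/def2-SVP in the gas phase.

Does the standard state bear on it as well? The harmonic treatment now gives a 31.0 kcal/mol barrier in free energy (harmonic, 1 M) above the separated molecules at ωB97M-V/def2-TZVP//B3LYP-D3(BJ)/def2-SVP in the gas phase. With the low modes handled as before, the saddle point carries a 31.5 kcal/mol barrier in free energy (low modes after Grimme, 1 M) above the separated molecules at ωB97M-V/def2-TZVP//B3LYP-D3(BJ)/def2-SVP in the gas phase.

All of these belong to one saddle point. Where does the step lead?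

The step has a reaction energy of -42.6 kcal/mol in electronic energy between the minima at the two ends of the path at ωB97M-V/def2-TZVP//B3LYP-D3(BJ)/def2-SVP in the gas phase.

The calculation gives a reaction energy of -39.4 kcal/mol in electronic energy between the minima at the two ends of the path at B3LYP-D3(BJ)/def2-SVP in the gas phase.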